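Which groups sit on the reacting atoms of `Cl[B-:2](Cl)([CH2:6][CH:1]=[CH2:8])[N+:3](C1OCCO1)=[CH2:9]>>Cl[B:2](Cl)[N:3](C1OCCO1)[CH2:9][CH2:8][CH:1]=[CH2:6]`? B2 carries two chlorines and a formal negative charge. N3, bonded to B2, carries a formal positive charge. N3 also bears a five-membered ring with two oxygens, attached through the carbon between those oxygens, and it is double-bonded to C9, a methylene end. The remaining group on B2 is an allyl group, attached through C6, with a double bond between C1 and C8.

As drawn, from left to right, this step is a transfer of the allyl group from boron to the imine carbon within the adduct of an allylborane with an imine, over a ring of six, giving an aminoborane.

Which bonds change among these atoms? C8-C9 forms, joining the terminal methylene of the allyl group to the imine carbon. C6-B2 breaks. C1-C6 rises to a double bond, C8-C1 drops to a single bond, and N3-C9 drops to a single bond.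

What does the product `[CH2:6]=[CH:1][CH2:8][CH2:9][N:3]([B:2](Cl)Cl)C1OCCO1` carry at the reacting atoms? Neither B2 nor N3 bears a formal charge in it, and B2 has three partners in place of four. N3 holds C9, the head of an unbranched chain of four carbons: C9, C8, C1 and C6.

Barriers are heights above the reactant at its lowest located minimum; all barriers rest on electronic energies from B3LYP-D3(BJ)/def2-SVP; a solvent model enters by single points alone, on the geometries optimised in the gas phase. The transition state computed for this step is a boat.

From the gas phase to a conductor-like polarizable continuum model of toluene this step's barrier goes from 10.7 kcal/mol to 12.2 kcal/mol; that makes a shift of +1.5 kcal/mol.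

Taking the 81 counted steps of the class together, the median of the shifts is +1.2 kcal/mol, and +0.5 kcal/mol to +1.8 kcal/mol is the span of eight in ten; this step is one of the counted; it lies within that span.

If a further step of this class is in question, the class's rule gives that step's barrier in the conductor-like model of toluene as the one in the gas phase plus 1.2 kcal/mol, the margin being 0.7 kcal/mol, the farthest that the span runs from its median; what the margin covers is the shift's spread among the counted steps, not a model's error; at 0.7 kcal/mol the margin is over half of the median's 1.2 kcal/mol: the rule says which way the barrier shifts rather than how far.

Carried out on this step, the rule gives 10.7 kcal/mol plus 1.2 kcal/mol, that is 11.9 kcal/mol; in the conductor-like model of toluene the calculation finds 12.2 kcal/mol, and that leaves 0.3 kcal/mol, inside the margin; had nothing been added, 1.5 kcal/mol would lie between the two.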